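The carbon atoms of the bonds that change carry their labels in the reaction as drawn: `C[C@@H:6](O)[C@H:9]1C[C@H:7]1[CH3:8]>>C/[C:6](O)=[CH:9]\C[CH:7]=[CH2:8].[H][H]`. In this step, as in every member of its class, a hydrogen-hydrogen bond forms, a carbon-carbon bond breaks, two carbon-hydrogen bonds break and two carbon-carbon single bonds become double bonds; the members are steps that start from one molecule, all from two public data sets and recomputed here. The class takes in which changing bonds share an atom and leaves out all else in a structure; in size the members go up to 8 non-hydrogen atoms.

Here H6-H8 forms, while C6-H6, C9-C7 and C8-H8 break; C6-C9 rises to a double bond, and C7-C8 rises to a double bond. The single reactant is a cyclopropane, a three-membered carbon ring made up of C9, C7 and an unlabelled methylene. C9 bears C6, the alcohol carbon, which carries a hydroxyl group, a methyl group and H6. C7 bears C8, a methyl carbon, and H8 is one of the three hydrogens on C8. C9 and C7 each hold one hydrogen of their own. The two hydrogens that leave stand on carbons outside the ring, one on either side of the ring bond that breaks: H6 on C6, attached to C9, and H8 on C8, attached to C7. At the saddle point the reacting atoms H6, H8, C8, C7, C9 and C6 form a ring of six atoms. The products are molecular hydrogen and an open-chain enol with two carbon-carbon double bonds: C6, bearing the hydroxyl and methyl groups, is doubly bonded to C9, C7 is doubly bonded to the terminal methylene C8, and the former ring methylene links C9 and C7.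

One level throughout, B3LYP-D3(BJ)/def2-SVP, geometries and harmonic frequencies included; 298.15 K, an ideal gas at 1 atm; in this class one molecule passes through the saddle point; each barrier is taken from the minimum at the reactant end of the path. To the electronic barrier are added the changes in zero-point energy and thermal enthalpy and the entropy term, which is minus the temperature times the change in entropy. A correction of -5.2 kcal/mol leads from this step's barrier of 66.5 kcal/mol in electronic energy to 61.3 kcal/mol in free energy. Four in five of 32 counted steps of the class show a correction from -8.3 kcal/mol to -5.2 kcal/mol, median -7.0 kcal/mol; this step's correction lies at the upper end of that range. With only the electronic barrier of a further step in hand: take off 7.0 kcal/mol, keep 1.8 kcal/mol as margin; at least four of five counted steps lay inside. Applied here the rule yields 59.5 kcal/mol, the calculation 61.3 kcal/mol; that leaves 1.8 kcal/mol, which is inside the margin. With the geometries unchanged, a better level, ωB97M-V/def2-TZVP, gives this step an electronic barrier of 76.2 kcal/mol.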